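In `c1cc([C@@H:5]2[C@@H:1]3[CH:11]=[CH:6][C@@H:4]([CH:7]=[CH:3]3)[CH2:9]2)co1>>[cH:6]1[cH:11][cH:1][cH:3][cH:7][cH:4]1.c1cc([CH:5]=[CH2:9])co1`, a furan ring sits on C5, joined through a ring carbon that is not next to the oxygen, and C5 also carries one hydrogen. C9, bonded to C5, is a methylene carbon with no substituent. C1 and C4, the other two carbons that lose a bond, each carry one hydrogen.

The step drawn here, read from left to right, is a retro-Diels-Alder loss of an alkene from a bicyclooctadiene to an arene.

What is the molecule on the left? `c1cc([C@H:5]2[CH2:9][C@H:4]3[CH:6]=[CH:11][C@@H:1]2[CH:3]=[CH:7]3)co1` has a bicyclic frame of eight carbons, with the furan ring as its one substituent. C1 and C4 are the bridgeheads of that frame. Three bridges link them: one holds the C11-C6 double bond, one holds the C3-C7 double bond, and the saturated one is C5-C9. C1, C4 and C5 are drawn as stereocentres.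

What stands on the right? Two molecules do. `c1ccccc1` is benzene, whose ring is made of the six frame carbons other than C5 and C9. `[CH2:9]=[CH:5]c1ccoc1` is a vinylfuran, with C5 as the vinyl carbon on the furan ring and C9 as the methylene end.

Which bonds change? C1-C5 breaks and C4-C9 breaks, and no two atoms that were apart become bonded. C5-C9 rises to a double bond. C1-C11, C1-C3, C6-C4 and C4-C7, single on the left, gain double-bond character as bonds of the benzene ring, which also takes in C11-C6 and C7-C3, drawn double on the left.

Energies, geometries and harmonic frequencies alike come from B3LYP-D3(BJ)/def2-SVP, gas phase; throughout this class one molecule becomes two; both reaction energies are differences between the separate, relaxed molecules of the two sides, product side less reactant side; each species counts as an ideal gas at 1 atm, 298.15 K. The electronic reaction energy of this step, -9.1 kcal/mol, becomes -24.9 kcal/mol in free energy: the correction amounts to -15.8 kcal/mol. -13.3 kcal/mol is the entropy term by itself: splitting one molecule into two trades vibration for translation and rotation; the remaining -2.5 kcal/mol of the correction comes from zero-point energy and thermal enthalpy. Leaving the class aside and counting all 8,144 computed steps in which one molecule becomes two, none larger than 24 non-hydrogen atoms, the correction has a median of -15.1 kcal/mol, and four in five lie between -17.1 kcal/mol and -13.3 kcal/mol; for a step whose class is not counted, that gives: electronic reaction energy less 15.1 kcal/mol, margin 2.0 kcal/mol. That margin comes from the steps counted, most of which lose a small molecule, and does not hold for every class: many steps that split a molecule take off about 18 kcal/mol. Among 149 counted steps of this class the median correction is -16.5 kcal/mol; -17.0 kcal/mol to -15.8 kcal/mol holds four in five; the step told here stands at the upper end of that range. To estimate the reaction energy in free energy of a further step of this class, take 16.5 kcal/mol off its electronic reaction energy and allow 0.7 kcal/mol, that range's farthest reach from its median; neither margin says how accurate a reaction energy is at this level: each measures the spread of the correction. This step by the coarser rule: -24.2 kcal/mol, against -24.9 kcal/mol from the calculation, a gap of 0.7 kcal/mol, inside that rule's margin of 2.0 kcal/mol. With the class known, -9.1 kcal/mol less 16.5 kcal/mol comes to -25.6 kcal/mol, which leaves 0.7 kcal/mol to the computed -24.9 kcal/mol, inside the class's margin of 0.7 kcal/mol; on this step neither rule is the closer.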